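Question: how does the ring of `CCc1c[nH]nn1` come apart into `C#CCC` and `[N-]=[N+]=N`, what does the transition state look like, and how do the guesses of a forecaster without numbers stand against the calculation?

The forecaster could see the drawn structures, the list of bonds that change, and the level and medium that were asked for. It could see no energy, no length and no bond order. The structures themselves say this. The reactant is a five-membered ring of two carbon atoms and three nitrogen atoms, written with labels as `CC[c:6]1[n:5][n:2][nH:7][cH:3]1`. C6 carries the ethyl group and is bonded to N5. C3 carries a hydrogen and is bonded to N7, which carries a hydrogen of its own. N2 sits between N5 and N7. In the step C6-N5 breaks and C3-N7 breaks. The two carbon atoms leave as the alkyne, and the three nitrogen atoms leave as one chain with the hydrogen still on N7.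

The forecaster reasoned that both ring bonds would break in a single stage, as the reverse of a ring closure. It expected the step to cost a great deal of energy, since a stabilised ring would be given up for a high-energy pair of fragments. The forecaster concluded that the transition state should therefore lie toward the separated fragments, with both bonds already long. For the barrier, the forecaster argued that it should be the reaction energy plus the barrier of the reverse ring closure of an azide with an alkyne. On the geometry, the forecaster thought that the ethyl group on C6 would release some electron density and take up room next to N5. It expected C6-N5 to be the further broken of the two for that reason, and it expected C3-N7 to trail slightly. The lengths it guessed should, in the forecaster's view, fall in the range usual for partly broken bonds in ring fragmentations of this kind.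

Now the calculation, geometry first. The ring starts with C6-N5 at 1.37 Å at the reactant end of the path and C3-N7 at 1.36 Å. At the saddle point the calculation gives 2.16 Å for C6-N5 and 2.18 Å for C3-N7 at the transition state. A word on terms comes next: by bond order is meant the Wiberg bond order in the IAO basis, by charge the IAO charge, at B3LYP-D3(BJ)/def2-SVP. On the course of the step, along the path the bonds change in one stage, and along the path C6-N5 and C3-N7 change together. As for the two ring bonds set side by side, the bond order of C6-N5 at the transition state, 0.31, and that of C3-N7, 0.29, are about the same. On how much of the change is done, on average the two breaking bonds stand at 77% of their change in bond order at the transition state. The surviving carbon pair appears as C6-C3 with a bond order of 2.52, and the nitrogen chain shows N2-N5 with a bond order of 2.11. The charge on the nitrogen that keeps its hydrogen goes from N7 with a charge of -0.11 e at the reactant end of the path to N7 with a charge of -0.35 e at the transition state.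

The energies need their convention: the level is ωB97M-V/def2-TZVP//B3LYP-D3(BJ)/def2-SVP in the gas phase and the energies are given in electronic energy, unless something else is named; a barrier is counted from the minimum at the reactant end of the path. For the whole step the calculation gives a reaction energy of 65.4 kcal/mol in electronic energy between the minima at the two ends of the path at ωB97M-V/def2-TZVP//B3LYP-D3(BJ)/def2-SVP in the gas phase. The climb to the saddle point comes out as a barrier of 91.7 kcal/mol in electronic energy above the minimum at the reactant end of the path at ωB97M-V/def2-TZVP//B3LYP-D3(BJ)/def2-SVP in the gas phase.

The verdicts follow, guess by guess. On the place of the saddle point along the path: the blind forecast that the transition state would be late holds: the saddle point is late. On the bond next to the ethyl group: the blind forecast of 2.20 Å for C6-N5 at the transition state came out 0.04 Å too long, which counts as a hit. On the bond at the unsubstituted carbon: the forecast of 2.10 Å for C3-N7 came out 0.08 Å too short, which counts as a hit. On the energy: the blind forecast of 72.0 kcal/mol for the barrier in electronic energy above the minimum at the reactant end of the path at ωB97M-V/def2-TZVP//B3LYP-D3(BJ)/def2-SVP in the gas phase came out 19.7 kcal/mol too low.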